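Student: If somebody sees only the drawn structures of this cycloaddition, how close can a forecast of its barrier and its transition state come?

Let us begin with what the forecaster had in hand. It saw the two reactants, the product, the list of bonds that change, and the kind of energy that was asked for. It saw no number of any calculation. The whole change is `C[C:7]#[N+:2][O-:9].CO[C:6]1=[CH:3]CCCC1=O>>CO[C@@:6]12C(=O)CCC[C@@H:3]1[O:9][N:2]=[C:7]2C`. To fix the names, partner A is `C[C:7]#[N+:2][O-:9]`, which bears N2, C7 and O9, and partner B is `CO[C:6]1=[CH:3]CCCC1=O`, which bears C3 and C6. In the drawing, C7 carries a methyl group and a triple bond to N2, and N2 carries O9. In the other molecule C6 carries the methoxy group and stands next to the ketone carbon, while C3 is the other end of the double bond in the six-membered ring. C7-C6 forms and O9-C3 forms, so a new ring is fused onto the old one. C6 ends up with four substituents that are not hydrogen.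

From this the forecaster reasoned toward three things. On the lengths, the forecaster thought that the carbon end of the three-atom unit would bind ahead of the oxygen end. The carbon-carbon contact was therefore expected to be the shorter of the two at the saddle point, and the carbon-oxygen contact was expected to be the longer. The forecaster also argued that the substitution at C6 should stretch the carbon-carbon contact beyond that of a simple terminal alkene. On the barrier, the forecaster judged the given orientation to be somewhat mismatched. It reasoned that the making of a quaternary centre, the constraint of the ring and the loss of conjugation with the ketone would each add to the cost. It expected an entropy term to come on top of the electronic barrier, given that the count starts from separated molecules. On the look of the transition state, the forecaster thought that both new bonds would still be far from their final lengths, and it concluded that the geometry should lie near the middle of the path.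

Now to the calculation, geometry first. At the saddle point the reacting atoms form a ring of five atoms, and the optimised structure has C7-C6 measuring 2.18 Å at the transition state. For this carbon-carbon contact, the forecast of 2.25 Å for C7-C6 is 0.07 Å longer than the calculated value and counts as a hit. The other new contact appears as O9-C3 measuring 2.15 Å. The forecast of 2.45 Å for O9-C3 is 0.30 Å longer than the calculated value. For scale, the finished ring has C7-C6 measuring 1.53 Å at the product end of the path and O9-C3 measuring 1.45 Å.

The next question is how far the bonds have come. One convention is needed for that: by bond order is meant the Wiberg bond order in the IAO basis, by charge the IAO charge, at B3LYP-D3(BJ)/def2-SVP. Bond by bond, C7-C6 stands at 32% of its change in bond order at the transition state, and O9-C3 stands at 33% of its change in bond order. As an average, the two forming bonds have made 32% of their change in bond order on average. On the place of the saddle point along the path, the blind forecast that the transition state would be central does not hold: the transition state is early.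

The cost of reaching this geometry can be split between the two molecules, and here an energy convention comes in: what follows is free energy (low modes after Grimme, 1 atm) at M06-2X/def2-TZVP on geometries from B3LYP-D3(BJ)/def2-SVP in the gas phase wherever nothing else is named, with each barrier counted from the separated molecules. In the split, the electronic distortion energy of partner A at B3LYP-D3(BJ)/def2-SVP in the gas phase, 25.8 kcal/mol, is larger than that of partner B, 7.0 kcal/mol. Against these two costs stands an electronic interaction energy of -24.3 kcal/mol between the two distorted partners at the transition state at B3LYP-D3(BJ)/def2-SVP in the gas phase.

What remains is the height of the barrier itself. With one geometry kept throughout, the answer depends on the method used for the energy: keeping the structures of the saddle point and of the minima on both sides as B3LYP-D3(BJ)/def2-SVP gave them, the barrier in free energy (low modes after Grimme, 1 atm) above the separated molecules in the gas phase is 21.9 kcal/mol at B3LYP-D3(BJ)/def2-SVP, 25.3 kcal/mol at B3LYP-D3(BJ)/def2-TZVP, 26.3 kcal/mol at M06-2X/6-311+G(d,p), 25.0 kcal/mol at PBE0-D3(BJ)/def2-TZVP and 29.3 kcal/mol at M06-2X/def2-TZVP. About that final value, the blind forecast of 26.0 kcal/mol for the barrier in free energy (low modes after Grimme, 1 atm) above the separated molecules at M06-2X/def2-TZVP//B3LYP-D3(BJ)/def2-SVP in the gas phase lies 3.3 kcal/mol under the calculated value.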